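Which bonds have to be made and broken in `C[O:5][CH:7](C)/[N:6]=[CH:8]\C>>C[O:5][CH:8](C)/[N:6]=[CH:7]/C`, and what margin belongs to the barrier of a further step of its class? Sorted by what happens to the bonds, this step stands with steps that start from one molecule, from a public data set, recomputed at one level, in which likewise a carbon-oxygen bond forms, a carbon-oxygen bond breaks, a carbon-nitrogen single bond becomes a double bond and a carbon-nitrogen double bond becomes a single bond. The sorting looks at the changing bonds and at which of them share an atom, at nothing beyond in the molecule; the members hold up to 9 non-hydrogen atoms.

C8-O5 has to be made and C7-O5 has to be broken. C8-N6 drops to a single bond, and C7-N6 rises to a double bond. The reactant is a neutral imine. N6 carries a double bond to C8 and a single bond to C7. C8 bears one hydrogen and a methyl group. C7 is a saturated carbon with one hydrogen, a methyl group and the methoxy group, whose oxygen is O5. The methyl group on O5 stands outside the reacting atoms. The methoxy group therefore has to change carbons, from C7 to C8, across N6. At the saddle point O5, C7, N6 and C8 form a ring of four atoms. In the product O5 is bonded to C8, which is now the saturated carbon, and C7 is the imine carbon, bearing one hydrogen and its methyl group. Read without the labels, both sides have one constitution and differ in the double bond alone: cis on the reactant side, with the methyl group of the imine carbon and the saturated carbon on one side of it, and trans on the product side.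

In this class one molecule passes through the saddle point; level, geometries and harmonic frequencies: B3LYP-D3(BJ)/def2-SVP; an ideal gas, 298.15 K, 1 atm; barriers count from the minimum at the reactant end of the path. Three terms lead from the electronic barrier to the free energy of activation: zero-point energy, thermal enthalpy, and minus the temperature times the entropy, each as a change. In electronic energy the barrier is 58.2 kcal/mol, in free energy 56.5 kcal/mol: this step's correction comes to -1.7 kcal/mol. In the 66 steps counted for this class the median correction is -1.5 kcal/mol, four in five from -2.9 kcal/mol to -0.5 kcal/mol; this step's correction lies inside that range. To estimate a further step of this class, take 1.5 kcal/mol off its electronic barrier and expect to be within 1.4 kcal/mol, as for at least four in five counted steps. Here: 58.2 kcal/mol less 1.5 kcal/mol leaves 56.7 kcal/mol, against 56.5 kcal/mol computed: 0.2 kcal/mol apart, inside the margin.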